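Student: What barrier belongs to `[H]/N=[CH:4]\[O:9]C/[C:6](C)=[CH:7]\N>>[H]/N=[CH:4]\[CH:7](N)[C:6]1(C)C[O:9]1`, and what do I allow for on a next step of this kind?

Tutor: C4-C7 and C6-O9 have to be made, and C4-O9 has to be broken. In this step, as in every member of its class, a carbon-carbon bond forms, a carbon-oxygen bond forms, a carbon-oxygen bond breaks and a carbon-carbon double bond becomes a single bond; the members are steps that start from one molecule, all from a public data set and recomputed here. The sorting looks at the changing bonds and at which of them share an atom, at nothing beyond in the molecule; the members hold up to 10 non-hydrogen atoms.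

Take the reactant, `[H]/N=[CH:4]\[O:9]C/[C:6](C)=[CH:7]\N`, which is one open chain. C4 carries one hydrogen, a double bond to a nitrogen that bears a hydrogen of its own, and a single bond to O9. O9 is bonded to a methylene carbon, and that carbon to C6. C6 bears a methyl group and stands in a double bond to C7. C7 carries one hydrogen and an amino group. At the saddle point the reacting atoms form a ring of four atoms: C4, C7, C6 and O9. The product, `[H]/N=[CH:4]\[CH:7](N)[C:6]1(C)C[O:9]1`, has a new three-membered ring made of C6, O9 and the methylene carbon. C6-C7 drops to a single bond. C7 now bears C4 beside its amino group and its hydrogen, and C4 is bonded to C7 in place of O9.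

Geometries from B3LYP-D3(BJ)/def2-SVP; on them electronic energies in the gas phase, barriers from the minimum at the reactant end of the path. At M06-2X/def2-TZVP this step's barrier is 85.4 kcal/mol, at ωB97M-V/def2-TZVP 82.7 kcal/mol: a move by -2.7 kcal/mol. Among the 125 steps of its class computed alike the median move is -2.7 kcal/mol; between -3.8 kcal/mol and -1.8 kcal/mol lie eight of ten: this step lies inside that span. For a next step computed alike expect the barrier at ωB97M-V/def2-TZVP within 1.1 kcal/mol of its barrier at M06-2X/def2-TZVP plus the class's median: in the class itself that held for eight of ten or more of the steps. If nothing is added, this step's barrier at M06-2X/def2-TZVP is 2.7 kcal/mol off the one at ωB97M-V/def2-TZVP; the class's median added gives a sum of 82.7 kcal/mol, 0.0 kcal/mol away: within the allowance. This step is itself among the 125 steps counted.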